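I begin with the drawing: `Oc1cc2c(C[C@H]3O[C@H]4[C@](CC(=O)O)(OC(=O)C4)[C@H]3O2)c(OC[CH:2]=[CH2:4])[c:9]1>>c12C[C@@H]3[C@H](Oc2cc([c:9]2c1OC[CH:2][CH2:4]2)O)[C@]1(OC(=O)C[C@H]1O3)CC(O)=O`. C9 is a ring carbon that carries no hydrogen. On one side of C9 sits the ring carbon with the hydroxyl group. On the other side sits the ring carbon with the allyl ether oxygen. That oxygen holds a methylene group, and this group holds C2. C2 is double-bonded to C4, the terminal methylene end. The lactone and the acid group are bonded to none of these three atoms.

What happens here is an attack of an aryl radical on an allyl group that makes a six-membered ring.

I commit to the bond changes. C4-C9 forms. C4-C2 becomes a single bond. In the product, C2 carries the unpaired electron.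

What would one expect from the structures? The forecaster reasoned that an aryl radical was very reactive and unstabilised. It judged that attack at the unsubstituted alkene terminus should be intrinsically easy. The forecaster argued that the short tether would force the alkene to twist into line with the radical orbital. It expected that twist to add to the intrinsic barrier. It thought the ring constraint would make the approach less ideal, so the forming bond should be slightly tighter than in an unconstrained intermolecular attack.

Now I set the pictures side by side. The reactant has a C4-C2 length of 1.32 Å at the start of the path. The computed saddle point shows C4-C9 at 2.31 Å at the transition state, and beside it C4-C2 at 1.35 Å in the transition structure. The product has a C4-C9 separation of 1.51 Å at the end of the path, and beside it C4-C2 at 1.48 Å at the path's end.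

On that forming bond, the blind forecast of 2.30 Å for C4-C9 in the transition structure came out 0.01 Å too short.

How high is the climb? I need the energy convention for this: gas-phase electronic energy is meant, measured from the reactant-side minimum.

The source of energies and geometries is a neural network potential named OrbMol v2.

The computation finds a barrier of 6.7 kcal/mol. The path began from a single starting conformer.

The blind forecast of 8.0 kcal/mol for the barrier was 1.3 kcal/mol too high.

For the whole step I take a reaction energy of -40.1 kcal/mol between the path's two minima. The potential imitates ωB97M-V in def2-TZVPD.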